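Which groups sit on the reacting atoms as drawn? The reaction is `[CH:4]#[N+:2][NH-:5].c1csc([C:7]#[CH:9])c1>>c1csc(-[c:7]2[cH:4][n:2][nH:5][cH:9]2)c1`. The first molecule is a chain of three heavy atoms with no further group on it. C4 carries one hydrogen, N2 carries none, and N5 carries one hydrogen. A triple bond joins C4 to N2, and a single bond joins N2 to N5. N2 bears a positive formal charge and N5 a negative one, and the molecule as a whole is neutral.

What does the second molecule bring? It is `[CH:9]#[C:7]c1cccs1`, a thiophene ring with a carbon-carbon triple bond on the ring carbon next to sulfur. C7 is the alkyne carbon attached to that ring. C9 is the terminal alkyne carbon and bears one hydrogen.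

As drawn, from left to right, this step is a 1,3-dipolar cycloaddition of a nitrile imine to an alkyne.

Which bonds join the two molecules? Two bonds form. C4-C7 forms between the carbon end of the first molecule and the alkyne carbon that carries the thiophene ring. N5-C9 forms between the negatively charged nitrogen and the terminal alkyne carbon.

What becomes of the two triple bonds? Neither C4-N2 nor C7-C9 remains a triple bond in the product as drawn.

What is new in the product? It holds a five-membered ring of three carbons and two nitrogens, and it has no formal charges. The thiophene ring stands on C7, while C4, C9 and N5 each bear one hydrogen and N2 bears none.

In this class two molecules meet at the saddle point; level, geometries and harmonic frequencies: B3LYP-D3(BJ)/def2-SVP, gas phase; both barriers count from the separated molecules. Added here is the change in zero-point energy, the energy that a molecule's vibrations keep even at absolute zero. A correction of +1.2 kcal/mol leads from 6.5 kcal/mol in electronic energy to 7.7 kcal/mol with zero-point energy. Four in five of 108 counted reactions of the class show a correction from +0.5 kcal/mol to +1.1 kcal/mol, median +0.8 kcal/mol. Among these reactions a correction of +0.8 kcal/mol brought the electronic barrier to the one with zero-point energy, within a margin of 0.3 kcal/mol, in at least four cases in five. 6.5 kcal/mol plus 0.8 kcal/mol makes 7.3 kcal/mol; computed: 7.7 kcal/mol; the gap, 0.4 kcal/mol, lies outside the margin.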